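Read from its structures as drawn, the case under discussion is `COC[N+:1](=[CH2:3])[C-:7](C(C)=O)[C:6](C)=[O:2]>>COC[N:1]1[CH2:3][O:2][C:6](C)=[C:7]1C(C)=O`. As drawn, from left to right, this step is a ring closure of an acyl azomethine ylide to a 4-oxazoline.

In the reactant `[CH2:3]=[N+:1](COC)[C-:7](C(C)=O)[C:6](C)=[O:2]`, N1 carries the formal positive charge and three groups: a methoxymethyl group on a single bond, the methylene carbon C3 on a double bond, and C7 on a single bond. C7 carries the formal negative charge and, beside N1, two acetyl groups. One of these acetyl groups supplies the reacting carbonyl carbon C6, which also bears a methyl group, and the carbonyl oxygen O2. C3 bears two hydrogens. The new bond C3-O2 forms between this methylene carbon and the carbonyl oxygen. N1-C3 drops to a single bond, C6-O2 drops to a single bond, and C7-C6 rises to a double bond. The product `COC[N:1]1[CH2:3][O:2][C:6](C)=[C:7]1C(C)=O` bears no formal charges and contains a new five-membered ring of N1, C3, O2, C6 and C7. In that ring C3 stands between N1 and O2, C6 bears its methyl group, and C7 bears the other acetyl group.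

Gas phase, electronic energies, barriers from the reactant at its lowest located minimum; the geometries come from B3LYP-D3(BJ)/def2-SVP. This step's barrier is 1.2 kcal/mol at B3LYP-D3(BJ)/def2-SVP and 1.4 kcal/mol at B3LYP-D3(BJ)/def2-TZVP: it moves by +0.2 kcal/mol. Among the 55 steps of its class computed alike the median move is -0.4 kcal/mol; between -1.2 kcal/mol and +0.2 kcal/mol lie eight of ten: this step lies at the upper edge of that span. A small median move, -0.4 kcal/mol: the allowance is what to mind; on a next step computed alike the B3LYP-D3(BJ)/def2-SVP barrier and the class's median together estimate the barrier that B3LYP-D3(BJ)/def2-TZVP would give, allowance 0.8 kcal/mol: in the class itself that held for eight of ten or more of the steps. Left as they are, this step's two barriers are 0.2 kcal/mol apart; counting the median in, the sum is 0.8 kcal/mol, the distance 0.6 kcal/mol: within the allowance; on this step the median added makes the miss larger, not smaller. This step belongs to the 55 steps counted.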